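In `[H]/N=[C:1](\[N:2]=C)[NH:9][C:7]#N` the carbon C1 carries three nitrogen substituents: an imino nitrogen with its hydrogen, the nitrogen N2, which is doubly bonded to a terminal methylene group, and the amino nitrogen N9. N9 bears one hydrogen and the cyano carbon C7, whose other neighbour is the nitrile nitrogen. The products are `C=[N:2][C:7]#N` and `N=[C:1]=[NH:9]`, so the cyano group ends up on N2 and the fragment around C1 leaves with N9. Read from the drawn structures, N2-C7 forms, N9-C7 breaks and C1-N2 breaks, while N9-C1 rises to a double bond. The four atoms C1, N2, C7 and N9 are the reacting atoms, and at the saddle point they form a ring of four atoms. The saddle point and the minima on both sides of it were optimised at B3LYP-D3(BJ)/def2-SVP; each of the other levels enters as a single-point energy on these structures.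

How high is the barrier of this cyano transfer, and how far does the value depend on the level at which the energy is evaluated? What energy separates the two ends of the path? For what comes next, energies are given in electronic energy at B3LYP-D3(BJ)/def2-SVP in the gas phase, unless something else is named, and a barrier is counted from the minimum at the reactant end of the path. For the climb to the saddle point, the barrier in electronic energy above the minimum at the reactant end of the path in the gas phase, always with the saddle point and the minima on both sides as optimised at B3LYP-D3(BJ)/def2-SVP, comes to 57.9 kcal/mol at B3LYP-D3(BJ)/def2-SVP, 58.2 kcal/mol at B3LYP/def2-SVP, 60.3 kcal/mol at M06-2X/def2-TZVP and 60.1 kcal/mol at ωB97M-V/def2-TZVP.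

The energy between the two end minima is treated in the same sequence of levels. The geometry's own level yields a reaction energy of 17.0 kcal/mol in electronic energy between the minima at the two ends of the path at B3LYP-D3(BJ)/def2-SVP in the gas phase. The variant lacking the dispersion term has a reaction energy of 16.1 kcal/mol in electronic energy between the minima at the two ends of the path at B3LYP/def2-SVP//B3LYP-D3(BJ)/def2-SVP in the gas phase. Next comes a reaction energy of 15.4 kcal/mol in electronic energy between the minima at the two ends of the path at M06-2X/def2-TZVP//B3LYP-D3(BJ)/def2-SVP in the gas phase. The fourth value is a reaction energy of 16.1 kcal/mol in electronic energy between the minima at the two ends of the path at ωB97M-V/def2-TZVP//B3LYP-D3(BJ)/def2-SVP in the gas phase.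

The shifts of the barrier remain, level by level. Set against B3LYP-D3(BJ)/def2-SVP, B3LYP/def2-SVP//B3LYP-D3(BJ)/def2-SVP moves the barrier, counted from the minimum at the reactant end of the path, by 0.4 kcal/mol, which counts as about the same, both in electronic energy in the gas phase. Set against B3LYP-D3(BJ)/def2-SVP, M06-2X/def2-TZVP//B3LYP-D3(BJ)/def2-SVP raises the barrier, counted from the minimum at the reactant end of the path, by 2.4 kcal/mol, both in electronic energy in the gas phase. Set against B3LYP-D3(BJ)/def2-SVP, ωB97M-V/def2-TZVP//B3LYP-D3(BJ)/def2-SVP raises the barrier, counted from the minimum at the reactant end of the path, by 2.2 kcal/mol, both in electronic energy in the gas phase.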